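At the reactant end of the path, before any bond has started to change, the atoms that matter lie in one run of five, with a methyl group at one end of it and a cyclobutyl ring on its middle atom. The reaction as drawn is `C/[N:7]=[CH:4]/[C:6](C1CCC1)=[N+:3]=[N-:2]>>C[n:7]1[cH:4][c:6](C2CCC2)[n:3][n:2]1`. As drawn, from left to right, this step is a ring closure of an alpha-diazoimine to a 1,2,3-triazole.

Read from the left-hand structure, N7 carries the methyl group and is doubly bonded to C4, which holds one hydrogen. C4 is singly bonded to C6, and C6 carries the cyclobutyl ring. From C6 the run continues through a double bond to N3 and a second double bond to N2, with the formal positive charge on N3 and the formal negative charge on N2. N7 and N2 stand at the two ends of the run and share no bond on the left; on the right they are bonded. N7-N2 forms in this step and closes the ring, and it is the one new bond between the two sides. The structure on the right holds a five-membered ring and no formal charges. The cyclobutyl ring and the methyl group appear unchanged on both sides.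

Bond orders are Wiberg bond orders in the IAO basis. By these computed orders C4-C6 goes up, and N7-C4 and N3-N2 go down.

Several things are open at this stage. How high does the path reach between the two sides? Where on the stretch in which the bonds change does the transition state lie? How many stages does the path have? And how does the distance between N7 and N2 read at the two ends of that stretch?

Barriers are counted from the minimum at the reactant end of the path; unless something else is named they are given in electronic energy, in the gas phase, at B3LYP-D3(BJ)/def2-SVP. The quantity to watch along the path is the separation of N7 and N2, the two ends of the run. At 1% of the stretch of the path in which the bonds change the electronic energy at B3LYP-D3(BJ)/def2-SVP in the gas phase is 5.7 kcal/mol above the minimum at the reactant end of the path, with N7-N2 at 2.63 Å (bond order 0.14).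

The next thing to look at is the top of the climb. How high is it? The climb to the saddle point comes out as a barrier of 7.4 kcal/mol in electronic energy above the minimum at the reactant end of the path at B3LYP-D3(BJ)/def2-SVP in the gas phase. Beside it stands a barrier of 9.4 kcal/mol in electronic energy above the minimum at the reactant end of the path at ωB97M-V/def2-TZVP//B3LYP-D3(BJ)/def2-SVP in the gas phase.

And where does this saddle point stand on the stretch? The transition state lies at 30% of the stretch of the path in which the bonds change. Judged by how far the bond changes have come, the transition state is early.

A further question concerns the shape of the whole path. Does it divide into stages? The path has a single stage.

Attention returns to the new ring bond. At which place on the stretch has N7-N2 come to its midpoint? N7-N2 is half changed at 62% of the stretch of the path in which the bonds change.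

The next place to look is the closing part of the stretch, again at the separation of N7 and N2. At 97% of the stretch of the path in which the bonds change the electronic energy at B3LYP-D3(BJ)/def2-SVP in the gas phase is 16.1 kcal/mol below the minimum at the reactant end of the path, with N7-N2 at 1.45 Å (bond order 1.15). At 97% of that stretch the path is not yet at its end: the energy there lies 8.6 kcal/mol above the minimum at the product end of the path. The step has a reaction energy in electronic energy between the minima at the two ends of the path at B3LYP-D3(BJ)/def2-SVP in the gas phase that comes to -24.7 kcal/mol.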